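What barrier stands between these two molecules? Here is the reaction as drawn, with labels on the reacting atoms: `[CH:9]([C@@H]1[C@@H](c2ccc(cc2)OC)NC(=O)O1)=[CH2:3].[C:6](#[N+:8][O-:1])c1ccc(F)cc1>>O1[C@@H]([C@@H](c2ccc(OC)cc2)NC1=O)[C@@H:9]1[O:1][N:8]=[C:6](c2ccc(cc2)F)[CH2:3]1`.

In kind, the step is a cycloaddition of a nitrile oxide to a terminal alkene.

Read the left side with me. In the substrate, C9 and C3 are the two alkene carbons, and C3 is the terminal one. C9 is bonded to the ring carbon that bears the ring oxygen, and the neighbouring ring carbon carries the nitrogen and a methoxyphenyl group. That ring has five members. In the fluorophenyl nitrile oxide, C6 bears the fluorophenyl ring, N8 has a positive formal charge and O1 a negative one.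

Which bonds must form? C3-C6 forms, and C9-O1 forms. Which bonds must change? C3-C9 falls to a single bond. C6-N8 is a triple bond on the left and a double bond on the right. N8-O1 is drawn single on both sides. The product holds a new five-membered ring beside the old one.

Now the transition state. How far apart are the new bonding partners? The optimised structure shows lengths of 2.21 Å for C3-C6 and 2.27 Å for C9-O1 at the saddle point. Set those beside a C3-C6 separation of 1.51 Å at the product end of the path and a C9-O1 distance of 1.44 Å in the path's last minimum.

A word on the scale for what comes next: GFN2-xTB provided both the charges and the Wiberg bond orders. What do the new bonds amount to at the saddle point? You find C3-C6 with a bond order of 0.25 at the saddle point and C9-O1 with a bond order of 0.18. And the bonds that were there from the outset? The calculation gives C3-C9 with a bond order of 1.71, C6-N8 with a bond order of 2.07 and N8-O1 with a bond order of 1.38.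

Which way does charge move between the two molecules? Here the substrate has given up electron density at the saddle point, and the fluorophenyl nitrile oxide has taken up electron density at the transition state.

Back to our opening question: how high is it?

The source of both energies and geometries is a neural network potential, OrbMol v2. The potential mimics ωB97M-V with def2-TZVPD. Energies and geometries both include a correction from a small network trained on like steps at the potential's target DFT level. For the energies, numbers mean gas-phase electronic energy, measured from the isolated molecules. This step has an activation barrier of 11.3 kcal/mol. And the two sides of the reaction? Between them, the calculation shows a -53.5 kcal/mol reaction energy between the isolated, relaxed molecules of both sides. The barrier comes from a single initial conformer.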